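The forecaster could see the structures and the list of bonds that change, and it could see no energy, no length and no bond order from the calculation. The step as drawn is `Br[C:9]([CH:6]=[CH2:8])=[CH2:5].CNC(=O)[CH:1]=[CH2:7]>>CNC(=O)[C@@H:1]1[CH2:8][CH:6]=[C:9](Br)[CH2:5][CH2:7]1`.

The step drawn here, read from left to right, is a Diels-Alder reaction.

Partner A is `[CH2:8]=[CH:6][C:9](=[CH2:5])Br`, which bears C5, C6, C8 and C9, and partner B is `[CH2:7]=[CH:1]C(=O)NC`, which bears C1 and C7. In partner A the bromine sits on C9, and C5 and C8 are the two methylene ends. In partner B the amide group sits on C1, and C7 is the methylene end. Two bonds form, C8-C1 and C5-C7, and a six-membered ring closes. C6-C9 rises to a double bond, while C8-C6, C9-C5 and C1-C7 each drop to a single bond. The bromine stays on C9 and the amide group stays on C1.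

How far apart should the two new bonds stand at the transition state? The forecaster reasoned that the amide group on C1 would draw electron density out of the double bond and make C7 the more electrophilic end. It thought that bromine on C9 would enrich C5 by lone-pair conjugation. The forecaster concluded that C5-C7 should be the shorter of the two forming bonds by a clear margin. It expected C8-C1 to stay longer at the carbon that carries the amide group.

How high should the barrier be? The forecaster judged partner B to be modestly activated. It expected the loss of translational and rotational entropy to weigh on the free-energy barrier.

What should the transition state look like? The forecaster pictured forming bonds that would still be fairly long and a partner A only partly flattened into the ring, and it concluded that the transition state would be central.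

Now the calculation, beginning with the geometry. The path runs in one stage. The optimised saddle point has C5-C7 at 2.10 Å at the transition state. The forecast of 2.12 Å for C5-C7 came out 0.02 Å too long, which counts as a hit. The same structure has C8-C1 at 2.45 Å. The forecast of 2.55 Å for C8-C1 came out 0.10 Å too long, which counts as a hit. For scale, the calculation also holds C8-C1 at 1.55 Å at the product end of the path and C5-C7 at 1.55 Å.

How far has each bond come in electronic terms? Charges are IAO charges and bond orders are Wiberg bond orders in the IAO basis, at B3LYP-D3(BJ)/def2-SVP. The bond order of C5-C7 at the transition state, 0.43, is larger than that of C8-C1, 0.27. Within the carbon frame of partner A the calculation has a C6-C9 bond order of 1.33 at the transition state, a C8-C6 bond order of 1.59 and a C9-C5 bond order of 1.46. Partner B shows a C1-C7 bond order of 1.49. C8-C1 has covered 28% of the way to its product bond order, and C5-C7 has covered 43% of the way to its product bond order. On average the two forming bonds stand at 35% of their change in bond order. The two forming bonds share a synchronicity of 0.78 at the transition state. The blind forecast that the transition state would be central does not hold: the transition state is early.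

That leaves the energies. Unless something else is named, an energy here is a free energy (harmonic, 1 atm) at ωB97M-V/def2-TZVP on geometries from B3LYP-D3(BJ)/def2-SVP in the gas phase, and a barrier is counted from the separated molecules. The reaction as a whole comes to a -30.0 kcal/mol reaction energy in free energy (harmonic, 1 atm) between the separate, relaxed molecules of the two sides at ωB97M-V/def2-TZVP//B3LYP-D3(BJ)/def2-SVP in the gas phase.

What does it cost, in electronic energy, to bring the two partners into place? The 17.7 kcal/mol of electronic energy to distort partner A, the 9.0 kcal/mol of electronic energy to distort partner B and the electronic interaction energy of -17.0 kcal/mol between them add up to the barrier of 9.7 kcal/mol in electronic energy above the separated molecules at B3LYP-D3(BJ)/def2-SVP in the gas phase.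

Last comes the climb in free energy, method by method. The barrier in free energy (harmonic, 1 atm) above the separated molecules in the gas phase, always with the saddle point and the minima on both sides as optimised at B3LYP-D3(BJ)/def2-SVP, comes to 24.5 kcal/mol at B3LYP-D3(BJ)/def2-SVP, 32.5 kcal/mol at B3LYP/6-31G(d), 26.5 kcal/mol at M06-2X/6-31G(d), 30.1 kcal/mol at M06-2X/def2-TZVP and 31.2 kcal/mol at ωB97M-V/def2-TZVP. The blind forecast of 27.5 kcal/mol for the barrier in free energy (harmonic, 1 atm) above the separated molecules at ωB97M-V/def2-TZVP//B3LYP-D3(BJ)/def2-SVP in the gas phase came out 3.7 kcal/mol too low.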